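At the reactant end of the path stands `C/[C:3](N)=[CH:4]/[CH:1](N)[CH:8]=O`, with every bond still as drawn. C1 is a saturated carbon that bears an amino group, a hydrogen and the aldehyde carbon C8. Its neighbour C4 is joined by a double bond to C3, and C3 bears a methyl group and a second amino group. The product is `C[C:3](N)([CH:8]=O)/[CH:4]=[CH:1]\N`. Here the aldehyde carbon C8 stands on C3, which has become a saturated carbon with four substituents, and the double bond lies between C4 and C1. Reading one structure against the other gives the list of changes. The bond C1-C8 breaks. The bond C3-C8 forms. The bond C3-C4 drops to a single bond, and C1-C4 rises to a double bond. The formyl group thus moves from one end of a chain of three carbons to the other, and the double bond moves the opposite way. The reacting atoms C1, C4, C3 and C8 form a ring of four atoms at the transition state.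

Several things are open. How high is the barrier of such a shift? Where on the path does the transition state lie? Does C8 let go of C1 and take hold of C3 in one motion, or one after the other? How strongly is C8 held by either carbon at the middle of the path?

Two conventions are needed to follow the path. For the bonding, by bond order is meant the Wiberg bond order in the IAO basis, by charge the IAO charge. For the energies, energies are given in electronic energy at B3LYP-D3(BJ)/def2-SVP in the gas phase, unless something else is named, and a barrier is counted from the minimum at the reactant end of the path.

The place to look at the start of the stretch is the aldehyde carbon and its two distances, one to the carbon it is bonded to and one across the chain to C3. The calculation finds that at 1% of the stretch of the path in which the bonds change the electronic energy at B3LYP-D3(BJ)/def2-SVP in the gas phase is 21.6 kcal/mol above the minimum at the reactant end of the path, with C3-C8 at 2.53 Å (bond order 0.07), C1-C8 at 1.56 Å (0.91).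

The next thing to look at is the same pair of distances in the middle of the stretch, where the question is what hold each of the two carbons has on C8. In the computed path, at 50% of that stretch the energy is 54.1 kcal/mol, with C3-C8 at 2.21 Å (bond order 0.24), C1-C8 at 2.22 Å (0.31).

The position of the saddle point can now be asked for against this midpoint: the transition state comes at 55% of the stretch of the path in which the bonds change.

The sequence of the two events at C8 is the remaining question about the bonds. As for that sequence, along the path C1-C8 changes before C3-C8.

What is left is the height of the path at its top. The migration of the formyl group has a 54.3 kcal/mol barrier in electronic energy above the minimum at the reactant end of the path at B3LYP-D3(BJ)/def2-SVP in the gas phase. A single-point energy on the same geometries yields a 62.3 kcal/mol barrier in electronic energy above the minimum at the reactant end of the path at ωB97M-V/def2-TZVP//B3LYP-D3(BJ)/def2-SVP in the gas phase.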